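`c1ccc(O[C:6](/[CH:1]=[CH:3]\[CH:9]=[CH2:5])=[CH2:7])cc1>>c1ccc(O[C:6]2=[CH:1][CH:3]=[CH:9][CH2:5][CH2:7]2)cc1`

`C1CCC([C:6](/[CH:1]=[CH:3]\[CH:9]=[CH2:5])=[CH2:7])C1>>C1CCC([C:6]2=[CH:1][CH:3]=[CH:9][CH2:5][CH2:7]2)C1`

As drawn, from left to right, either reaction is a 6 pi electrocyclic ring closure.

Same core in both, the phenoxy member and the cyclopentyl member: an open carbon chain running C7, C6, C1, C3, C9, C5, drawn with three double bonds, C6-C7, C3-C1 and C5-C9. C6 and C9 are cis across the middle one. The two chain ends, C5 and C7, are methylene carbons, and they are the atoms that join. C5-C7 forms, the one new bond, and it closes the ring. Nothing breaks outright; the double bonds shift along the chain in the same step. C6-C7 drops to a single bond, C3-C1 drops to a single bond, and C5-C9 drops to a single bond. C1-C6 rises to a double bond, and C9-C3 rises to a double bond.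

The one change is the group on C6. In the phenoxy member, an oxygen sits directly on C6 and carries a benzene ring. In the cyclopentyl member, a saturated ring of five carbons sits on C6 through one of its ring carbons. C6 takes no new bond, but it is next to C7, which does, and its own two chain bonds change order.

Each product is a cyclohexadiene carrying the group on a ring carbon of a double bond. Its ring has six carbons.

Gaps of 1.0 kcal/mol or less are left uncalled; one set of geometries, from the gas phase, serves both media; the numbers compared are electronic energies at B3LYP-D3(BJ)/def2-SVP; both members' barriers are counted from the reactant at its lowest located minimum.

For the phenoxy member the barrier in the gas phase is 26.9 kcal/mol, for the cyclopentyl member it is 25.4 kcal/mol; the cyclopentyl member's is the lower by 1.5 kcal/mol.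

In a conductor-like polarizable continuum model of acetonitrile the calculation gives 26.7 kcal/mol for the phenoxy member and 25.4 kcal/mol for the cyclopentyl member; between the two lies a gap of 1.3 kcal/mol, the cyclopentyl member being the lower.

From the gas phase to the conductor-like model of acetonitrile the phenoxy member's barrier moves by -0.2 kcal/mol and the cyclopentyl member's by 0.0 kcal/mol; the cyclopentyl member's barrier less the phenoxy member's makes a gap of -1.5 kcal/mol before the change and of -1.3 kcal/mol after, a move of 0.2 kcal/mol.

With 108 pairs of 88 reactions of this class counted, by size, the median move is 0.2 kcal/mol for a barrier and 0.2 kcal/mol for a gap, and eight gaps of ten move by 0.5 kcal/mol or less; of the 74 pairs whose gap is called in the gas phase, the order is kept in the conductor-like model of acetonitrile by 67, turned round by none and too close to call for 7; this pair is one of those counted.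

With a further pair of the class in view, the gap in the conductor-like model of acetonitrile is usually found within 0.5 kcal/mol of the gap in the gas phase; a barrier by itself moves by 0.2 kcal/mol in the median, no further than a gap (0.2 kcal/mol); what is counted is how the change of medium carries through a pair, not the error of the continuum model.

The gap of this pair moves by 0.2 kcal/mol, which lies within the 0.5 kcal/mol of eight in ten; the order of the two holds, with the cyclopentyl member the lower in the gas phase as in the conductor-like model of acetonitrile.

How often such an estimate holds was counted on some computed cases of the class; for further cases it may hold less often.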